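We start at the reactant end of the path, with `C/[CH:3]=[CH:2]/[CH2:5][O:8]/[CH:1]=[CH:6]/c1ccc([N+](=O)[O-])cc1` on the board and every bond as drawn. Let us walk along the chain from the left. A methyl group sits on C3, and C3 is double-bonded to C2. C2 is joined to the methylene carbon C5, and C5 is joined to O8. From the oxygen we go to C1, which is double-bonded to C6, and C6 carries a benzene ring with a nitro group opposite the point of attachment. The chain holds two carbon-carbon double bonds, and C5 and O8 stand between them.

Now we write the full change on the board: `C/[CH:3]=[CH:2]/[CH2:5][O:8]/[CH:1]=[CH:6]/c1ccc([N+](=O)[O-])cc1>>C[C@@H:3]([CH:2]=[CH2:5])[C@H:6](c1ccc([N+](=O)[O-])cc1)[CH:1]=[O:8]`. As drawn, from left to right, this step is a Claisen-type [3,3]-sigmatropic rearrangement of an allyl vinyl or allyl aryl ether, sulfide or amine.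

Reading the two sides against each other, we see that C6-C3 forms and O8-C5 breaks. C1-O8 rises to a double bond, so the oxygen becomes part of an aldehyde group. C5-C2 rises to a double bond, which leaves a vinyl group on C3. C6-C1 drops to a single bond, and C2-C3 drops to a single bond. In the product, C3 and C6 are both stereocentres, each with one hydrogen.

Two conventions go up in the corner of the board. Unless something else is named, an energy here is an electronic energy at B3LYP-D3(BJ)/def2-SVP in the gas phase and a barrier is counted from the minimum at the reactant end of the path. For the bonds, by bond order is meant the Wiberg bond order in the IAO basis.

Now we walk the path. The path has a single stage. Where on it does the transition state lie? The transition state lies at 40% of the stretch of the path in which the bonds change. The two bonds to watch there are C6-C3 and O8-C5, and we find that the point at 40% of the stretch of the path in which the bonds change has an electronic energy at B3LYP-D3(BJ)/def2-SVP in the gas phase of 27.3 kcal/mol above the minimum at the reactant end of the path, with 2.52 Å for C6-C3 (bond order 0.23), 2.11 Å for O8-C5 (0.29).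

How far have the bond changes come at this transition state? Judged by how far the bond changes have come at the transition state, 47% on average (under 40% early, over 60% late), the transition state is central; the per cent of the stretch says where it lies on the way, which is another measure.

How high is the saddle point? The climb comes out as a 27.3 kcal/mol barrier in electronic energy above the minimum at the reactant end of the path at B3LYP-D3(BJ)/def2-SVP in the gas phase. Beside it stands a 34.2 kcal/mol barrier in electronic energy above the minimum at the reactant end of the path at ωB97M-V/def2-TZVP//B3LYP-D3(BJ)/def2-SVP in the gas phase.

C1, O8, C5, C2, C3 and C6 form the ring of this transition state, and its shape is a boat: the six atoms lie roughly as in the boat form of cyclohexane.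

Do C6-C3 and O8-C5 change together or one after the other? Along the path C6-C3 lags behind O8-C5. O8-C5 has made half of its change by 28% of the stretch of the path in which the bonds change, and C6-C3 has made half of its change by 63% of that stretch.

We move on along the path and keep our eyes on the same two labels, C6-C3 and O8-C5: the point at 73% of the stretch of the path in which the bonds change has an electronic energy at B3LYP-D3(BJ)/def2-SVP in the gas phase of 20.2 kcal/mol above the minimum at the reactant end of the path, with 2.09 Å for C6-C3 (bond order 0.60), 2.46 Å for O8-C5 (0.06).

From the point at 73% of that stretch the energy has 28.0 kcal/mol yet to fall to the minimum at the product end of the path. The whole step has a reaction energy that comes to -7.8 kcal/mol in electronic energy between the minima at the two ends of the path at B3LYP-D3(BJ)/def2-SVP in the gas phase.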